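The forecaster saw the structures, the bonds that change, the level and the medium. It saw no number of the calculation. I start from the same place, with the drawing alone. The step as drawn is `CCC[C:5](COC)=[O+:7][BH-:6](C)C>>CCC[C@@H:5](COC)[O:7][B:6](C)C`. I read it atom by atom. O7 carries a formal positive charge and B6 a formal negative one. B6 bears H6 and two methyl groups. C5 bears a propyl group and a methoxymethyl group, and it is double bonded to O7. In the product, the former H6 sits on C5 and B6 has lost it. So H6-C5 forms and B6-H6 breaks, while C5-O7 drops to a single bond. The step drawn here, read from left to right, is a hydride shift from boron to carbon in the Lewis adduct of a borane and a carbonyl compound.

Now the reasoning, laid out before any number. The forecaster reasoned that coordination to B6 would polarize the carbonyl and make C5 strongly electrophilic. It thought the two methyl groups on B6 would make H6 quite donating. It expected the methoxymethyl group to help the shift slightly. The forecaster pictured H6 migrating to C5 through a cyclic arrangement of B6, O7, C5 and H6. It judged that this tight geometry would keep the barrier up. It expected a strong driving force on the other side. A charge-separated adduct would become a neutral product with a strong new carbon-hydrogen bond. The forecaster reasoned that so steep a descent should place the transition state on the reactant side. B6-H6 should then be only modestly stretched, and H6-C5 should still be long. It guessed a barrier, a length for each of these two bonds and an early transition state.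

Now I turn to the calculation. One convention comes before any energy. The level is ωB97M-V/def2-TZVP//B3LYP-D3(BJ)/def2-SVP in the gas phase, the energies are given in electronic energy and a barrier is counted from the minimum at the reactant end of the path, unless something else is named. I go straight to the height of the climb. The calculation gives a barrier of 10.0 kcal/mol in electronic energy above the minimum at the reactant end of the path at ωB97M-V/def2-TZVP//B3LYP-D3(BJ)/def2-SVP in the gas phase. The blind forecast of 13.0 kcal/mol for the barrier in electronic energy above the minimum at the reactant end of the path at ωB97M-V/def2-TZVP//B3LYP-D3(BJ)/def2-SVP in the gas phase lies 3.0 kcal/mol over the calculated value. I note the far end of the energy profile next. Across the whole step there is a reaction energy that comes to -40.5 kcal/mol in electronic energy between the minima at the two ends of the path at ωB97M-V/def2-TZVP//B3LYP-D3(BJ)/def2-SVP in the gas phase. The shape of the path is the next thing to settle. The path runs in one stage.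

Now the geometry. B6-H6 breaks in this step. I start there. The optimised structures open with B6-H6 measuring 1.23 Å at the reactant end of the path. Then comes B6-H6 measuring 1.26 Å at the transition state. The forecast of 1.33 Å for B6-H6 is 0.07 Å longer than the calculated value and counts as a hit. H6-C5 forms in this step. The end point to keep in mind is H6-C5 measuring 1.10 Å at the product end of the path. Then comes H6-C5 measuring 1.97 Å at the transition state. The forecast of 1.50 Å for H6-C5 is 0.47 Å shorter than the calculated value.

Distances leave one question open: how far has each bond come? By bond order is meant the Wiberg bond order in the IAO basis, by charge the IAO charge, at B3LYP-D3(BJ)/def2-SVP. The two bonds to H6 stand at an H6-C5 bond order of 0.09 at the transition state and a B6-H6 bond order of 0.81. Around O7 I find a C5-O7 bond order of 1.43 and a B6-O7 bond order of 0.48. I put the bonds to H6 on a common scale now. H6-C5 has made 9% of its change in bond order. B6-H6 has made 14% of its change in bond order. On average the two forming and breaking bonds stand at 12% of their change in bond order. And the look of the transition state? The blind forecast that the transition state would be early holds: this is an early transition state.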